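`C[SiH2:4][CH2:9]/[CH:2]=[CH:3]/c1ccc(F)cc1>>C[SiH2:4][C@H:3](c1ccc(F)cc1)[CH:2]=[CH2:9]`

`C[SiH2:4][CH2:9]/[CH:2]=[CH:3]/CC#N>>C[SiH2:4][C@@H:3](CC#N)[CH:2]=[CH2:9]`

The pair shown is made of two reactions of a single class: from left to right as drawn, a 1,3-silyl shift of an allylsilane each time.

Both members share one framework: the silicon Si4, with its methyl group and two hydrogens, and the three-carbon chain C9, C2, C3. On the left-hand side of the 4-fluorophenyl member and of the cyanomethyl member stands an allylsilane. There Si4 is bonded to the methylene carbon C9, C9 is bonded to C2, and C2 is joined to C3 by a trans double bond. On the right-hand side stands an isomer with silicon at the other end of the chain: Si4 is bonded to C3, and C2 and C9 make up a terminal vinyl group. In both members, Si4-C3 forms and Si4-C9 is lost. C2-C3 drops to a single bond, and C9-C2 rises to a double bond.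

The one group that is changed sits on C3: a 4-fluorophenyl ring, bound through a ring carbon, or a cyanomethyl group, bound through its methylene carbon. On both sides it stands directly on C3, an atom whose bonds change. On the left-hand side, C3 is an alkene carbon with no bond to silicon; on the right-hand side, it carries Si4. The ring fluorine and the cyano group stand further off.

The reaction energies compared come from the single level B3LYP-D3(BJ)/def2-SVP, for the gas phase; lower means further towards the negative; at 1.0 kcal/mol or less apart, two reaction energies are too close to call; for both members the reaction energy is taken between the reactant and the product, each at its lowest located minimum, right-hand side less left-hand side; reactants and products keep the structures optimised at B3LYP-D3(BJ)/def2-SVP, where their harmonic frequencies are computed as well; the conditions behind a free energy are an ideal gas at 1 atm for each molecule, and 298.15 K.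

In electronic energy the 4-fluorophenyl member shows a reaction energy of 6.2 kcal/mol, the cyanomethyl member one of 2.6 kcal/mol, so that the cyanomethyl member lies 3.6 kcal/mol lower.

The 4-fluorophenyl member's reaction energy in free energy amounts to 6.3 kcal/mol, the cyanomethyl member's to 3.3 kcal/mol: a difference of 3.0 kcal/mol, and the cyanomethyl member lies lower.

On paper, the cyanomethyl member's reaction forwards and the 4-fluorophenyl member's backwards add up to an exchange, whose energy is the cyanomethyl member's reaction energy less the 4-fluorophenyl member's.

The 4-fluorophenyl member's reaction energy shifts by +0.1 kcal/mol between electronic energy and free energy; the cyanomethyl member's shifts by +0.7 kcal/mol; the difference was -3.6 kcal/mol and becomes -3.0 kcal/mol: a change of 0.6 kcal/mol.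

In this class, where 241 pairs of 183 reactions are counted, by size, reaction energies shift by 0.4 kcal/mol in the median and differences change by 0.4 kcal/mol; eight in ten differences change by no more than 0.9 kcal/mol; of 133 pairs with a lower member in electronic energy, that member is still the lower in free energy in 111, the other one in none, and the call is too close in 22; this pair is part of that count.

If a further pair from the class is to be judged, estimate the difference in free energy by the one in electronic energy; eight times out of ten the two lie within 0.9 kcal/mol; in 111 of the 133 ranked pairs the lower member stays the same; single reaction energies are shifted no more than differences in this class: 0.4 kcal/mol against 0.4 kcal/mol in the median; the counts compare one setting with the other and give no verdict on the harmonic treatment.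

Held against that rule, this pair's difference changes by 0.6 kcal/mol, within the rule's 0.9 kcal/mol; the cyanomethyl member stays the lower member, in electronic energy and in free energy.

How often such an estimate holds was counted on some computed cases of the class; for further cases it may hold less often.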